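Which bonds have to be made and broken between the named atoms of `C=C[C:9](=[CH2:6])[CH2:3][CH2:4][NH2:2]>>C=C[C:9]([CH3:6])=[CH2:3].[NH:2]=[CH2:4]`? In this step a carbon-hydrogen bond forms, a carbon-carbon bond breaks, a hydrogen-nitrogen bond breaks, a carbon-carbon single bond becomes a double bond, a carbon-nitrogen single bond becomes a double bond and a carbon-carbon double bond becomes a single bond; the steps of its class, steps that start from one molecule, taken from two public data sets and computed anew, all share this pattern of bonds between the same elements. The sorting looks at the changing bonds and at which of them share an atom, at nothing beyond in the molecule; the members hold up to 10 non-hydrogen atoms.

What is the starting molecule? It is a single open-chain primary amine, with no ring as drawn. N2 carries two hydrogens, H2 among them, and is joined to the methylene carbon C4. C4 is joined to another methylene carbon, C3, and C3 is joined to C9. C9 is an alkene carbon that holds the terminal methylene carbon C6 by a double bond and also bears a vinyl group. C6 and the vinyl group thus make up a diene, and the amine chain hangs on its inner carbon C9.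

Where does H2 end up? In the amine it is bonded to N2, and in the product it is bonded to C6. N2-H2 breaks and C6-H2 forms.

What becomes of the chain? C3-C4 breaks, and this cuts the one molecule into two. C4-N2 rises to a double bond, C3-C9 rises to a double bond, and C9-C6 drops to a single bond. At the saddle point of this step, H2, N2, C4, C3, C9 and C6 form a ring of six atoms.

What comes out? One product is methanimine, with one hydrogen on N2. The other is isoprene, in which C6 is now a methyl group and C3 a terminal methylene.

The two barriers are taken from the minimum at the reactant end of the path; one level serves throughout, B3LYP-D3(BJ)/def2-SVP, for geometries and harmonic frequencies too; free energies are for an ideal gas at 1 atm, 298.15 K; in this class one molecule passes through the saddle point. Three terms lead from the electronic barrier to the free energy of activation: zero-point energy, thermal enthalpy, and minus the temperature times the entropy, each as a change. For this step the calculation gives 42.0 kcal/mol in electronic energy and 38.7 kcal/mol in free energy: its correction is -3.3 kcal/mol. 44 steps of the class are counted: their median correction is -4.2 kcal/mol, and four of five run from -5.0 kcal/mol to -2.7 kcal/mol; this step's correction lies inside that range. The rule to carry over: electronic barrier less 4.2 kcal/mol gives the barrier in free energy, within 1.5 kcal/mol for at least four in five counted steps. Here: 37.8 kcal/mol with the median correction, 38.7 kcal/mol by the calculation: 0.9 kcal/mol apart, inside the margin. This step's electronic barrier is better taken from ωB97M-V/def2-TZVP, which on the same geometries gives 49.6 kcal/mol.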